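In the reactant `[CH2:8]=[C:1](C=O)[CH2:9][O:7][C:6](=[S:3])SC`, C6 carries a methylthio group, a doubly bonded S3 and the oxygen O7. O7 is joined to the methylene carbon C9, and C9 to C1. C1 bears a formyl group and a double bond to the methylene end C8. In the product `[CH2:9]=[C:1](C=O)[CH2:8][S:3][C:6](=[O:7])SC`, the methylthio group still sits on C6, S3 is joined to C8, and the formyl group still sits on C1.

The reaction as drawn is `CS[C:6]([O:7][CH2:9][C:1](C=O)=[CH2:8])=[S:3]>>CS[C:6](=[O:7])[S:3][CH2:8][C:1](C=O)=[CH2:9]`.

The step drawn here, read from left to right, is a concerted [3,3] rearrangement of an O-allylic thiono compound to the S-allylic thiolo compound.

S3-C8 forms and O7-C9 breaks; C6-O7 rises to a double bond and S3-C6 drops to a single bond, while C9-C1 rises to a double bond and C1-C8 drops to a single bond. At the saddle point, the six atoms S3, C6, O7, C9, C1 and C8 lie in a ring, roughly as in the boat form of cyclohexane.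

The forecaster reasoned that a carbon-oxygen double bond replacing a carbon-sulfur double bond should give a strong driving force, and that the transition state should therefore lie early. It expected a single stage with no intermediate. The forecaster expected O7-C9 to change ahead of S3-C8, since a large, soft sulfur should form its bond to carbon late. The forecaster thought the formyl group on C1 should matter only modestly for the barrier. The forecaster reasoned that the boat ring should suffer eclipsing and a flagpole interaction between the methylthio group on C6 and the allylic chain, and that these should lift the barrier.

Throughout what comes next, unless something else is named, an energy here is an electronic energy at B3LYP-D3(BJ)/def2-SVP in the gas phase, and a barrier is counted from the minimum at the reactant end of the path. In the same way, the bond orders are of Wiberg's kind, in the IAO basis.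

Where does the transition state lie? The transition state lies at 48% of the stretch of the path in which the bonds change. The atoms to watch there are S3, C8, O7 and C9. At 48% of the stretch of the path in which the bonds change the electronic energy at B3LYP-D3(BJ)/def2-SVP in the gas phase is 21.1 kcal/mol above the minimum at the reactant end of the path, with S3-C8 at 2.33 Å (bond order 0.49), O7-C9 at 1.79 Å (0.50).

For the height of this saddle point, the calculation gives a 25.7 kcal/mol barrier in electronic energy above the minimum at the reactant end of the path at ωB97M-V/def2-TZVP//B3LYP-D3(BJ)/def2-SVP in the gas phase. Beside that stands a 21.1 kcal/mol barrier in electronic energy above the minimum at the reactant end of the path at B3LYP-D3(BJ)/def2-SVP in the gas phase. The blind forecast of 28.0 kcal/mol for the barrier in electronic energy above the minimum at the reactant end of the path at B3LYP-D3(BJ)/def2-SVP in the gas phase was 6.9 kcal/mol too high.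

As to position, the blind forecast that the transition state would be early does not hold: judged by how far the bond changes have come at the transition state, 47% on average (under 40% early, over 60% late), the transition state is central; the per cent of the stretch says where it lies on the way, which is another measure.

Do S3-C8 and O7-C9 change one after the other? S3-C8 reaches half of its change at 48% of the stretch of the path in which the bonds change, and O7-C9 reaches half of its change at 51% of that stretch. The blind forecast that O7-C9 would change before S3-C8 along the path stays open: the calculation does not settle it. The forecast that the path would run in one stage holds: along the path the bonds change in one stage.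

The next place to look at S3-C8 and O7-C9 lies on the product side of the saddle point. At 97% of the stretch of the path in which the bonds change the electronic energy at B3LYP-D3(BJ)/def2-SVP in the gas phase is 4.0 kcal/mol above the minimum at the reactant end of the path, with S3-C8 at 1.93 Å (bond order 0.91), O7-C9 at 2.36 Å (0.05).

At 97% of that stretch the path is not yet at its end: the energy there lies 15.7 kcal/mol above the minimum at the product end of the path. The step has a -11.7 kcal/mol reaction energy in electronic energy between the minima at the two ends of the path at B3LYP-D3(BJ)/def2-SVP in the gas phase.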